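`C[S@:6](=[O:2])[C:5](C)(CC1OCCO1)[CH3:1]`

Start with what the drawing shows. C5 is a quaternary carbon: it carries the sulfinyl sulfur S6, the methyl carbon C1, a second methyl group and a methylene that leads to the dioxolane ring. S6 bears O2 and a methyl group of its own. The reaction as drawn is `C[S@:6](=[O:2])[C:5](C)(CC1OCCO1)[CH3:1]>>C[S:6][OH:2].C[C:5](CC1OCCO1)=[CH2:1]`.

The step drawn here, read from left to right, is a sulfoxide syn elimination.

The drawing asks for these changes: H1-O2 forms, H1-C1 breaks and C5-S6 breaks, while C1-C5 rises to a double bond and O2-S6 drops to a single bond. The products are `CSO` and the alkene `C=C(C)CC1OCCO1`.

What would one guess from the structures alone? The forecaster assumed one concerted movement with no charged intermediate. The forecaster reasoned that the bond from S6 to a quaternary carbon would be weak and cheap to loosen. The forecaster judged the methyl hydrogen on C1 the least activated kind but easy to align with O2. From these points the forecaster inferred a barrier of its own. The forecaster reasoned that the lost bonds would outweigh the two new ones. It expected the disubstituted alkene to offset part of that cost.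

How high is the saddle point, and measured from what? Unless something else is named, an energy here is an electronic energy at ωB97M-V/def2-TZVP on geometries from B3LYP-D3(BJ)/def2-SVP in the gas phase and a barrier is counted from the reactant at its lowest located minimum. The calculation gives a 34.6 kcal/mol barrier above the reactant at its lowest located minimum, in electronic energy at ωB97M-V/def2-TZVP//B3LYP-D3(BJ)/def2-SVP in the gas phase. The blind forecast of 27.0 kcal/mol for the barrier in electronic energy above the reactant at its lowest located minimum at ωB97M-V/def2-TZVP//B3LYP-D3(BJ)/def2-SVP in the gas phase came out 7.6 kcal/mol too low.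

Is a bare electronic energy the right quantity to trust? Zero-point energy is the vibrational energy that a molecule keeps even at absolute zero. With that term included, the climb stands at a 30.5 kcal/mol barrier above the reactant at its lowest located minimum, in electronic energy with zero-point energy at ωB97M-V/def2-TZVP//B3LYP-D3(BJ)/def2-SVP in the gas phase. What does enthalpy say? Next comes a 30.7 kcal/mol barrier above the reactant at its lowest located minimum, in enthalpy at ωB97M-V/def2-TZVP//B3LYP-D3(BJ)/def2-SVP in the gas phase. And free energy? The harmonic treatment brings a 29.2 kcal/mol barrier above the reactant at its lowest located minimum, in free energy (harmonic, 1 atm) at ωB97M-V/def2-TZVP//B3LYP-D3(BJ)/def2-SVP in the gas phase. Does the handling of the low modes matter? Treating them after Grimme yields a 29.9 kcal/mol barrier above the reactant at its lowest located minimum, in free energy (low modes after Grimme, 1 atm) at ωB97M-V/def2-TZVP//B3LYP-D3(BJ)/def2-SVP in the gas phase. What of the standard state? The harmonic figure is a 29.2 kcal/mol barrier above the reactant at its lowest located minimum, in free energy (harmonic, 1 M) at ωB97M-V/def2-TZVP//B3LYP-D3(BJ)/def2-SVP in the gas phase. Its low-mode counterpart comes out as a 29.9 kcal/mol barrier above the reactant at its lowest located minimum, in free energy (low modes after Grimme, 1 M) at ωB97M-V/def2-TZVP//B3LYP-D3(BJ)/def2-SVP in the gas phase.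

Where does the step lead? The path ends on a reaction energy of 10.7 kcal/mol between the minima at the two ends of the path, in electronic energy at ωB97M-V/def2-TZVP//B3LYP-D3(BJ)/def2-SVP in the gas phase. A second method shows a reaction energy of 2.2 kcal/mol between the minima at the two ends of the path, in electronic energy at B3LYP-D3(BJ)/def2-SVP in the gas phase. The step also has a reaction energy of 18.5 kcal/mol between the separate, relaxed molecules of the two sides, in electronic energy at ωB97M-V/def2-TZVP//B3LYP-D3(BJ)/def2-SVP in the gas phase. The blind forecast of 6.0 kcal/mol for the reaction energy in electronic energy between the separate, relaxed molecules of the two sides at ωB97M-V/def2-TZVP//B3LYP-D3(BJ)/def2-SVP in the gas phase came out 12.5 kcal/mol too low.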